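The ring in which the bonds change holds five atoms, all labelled in `CS(=O)(=O)[N:6]=[N+:1]=[N-:3].O=C1OCC[C:8]1=[CH2:2]>>CS(=O)(=O)[N:6]1[N:1]=[N:3][C@:8]2(CCOC2=O)[CH2:2]1`: N6, N1 and N3 from the azide, C2 and C8 from the alkene. The step drawn here, read from left to right, is a 1,3-dipolar cycloaddition of an azide to an alkene. In the azide chain N6 carries the methylsulfonyl group, N1 stands in the middle with a formal positive charge, and N3 is the terminal nitrogen with a formal negative charge. In the alkene C2 is a methylene end that bears two hydrogens. C8 bears none: it is a member of a five-membered lactone ring, where it is bonded to the carbonyl carbon and to a ring methylene carbon, and it holds the exocyclic double bond to C2. Two bonds form as drawn: N6-C2 joins the substituted end of the azide chain to the methylene end, and N3-C8 joins the terminal nitrogen to the ring carbon. N6-N1 drops to a single bond, and C2-C8 drops to a single bond. The drawn product carries no formal charges. C8 belongs there to two rings, the lactone ring and the new ring of N6, N1, N3, C8 and C2. The methylsulfonyl group and the ester group of the lactone ring stand unchanged in the drawn product.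

Here the level is B3LYP-D3(BJ)/def2-SVP in the gas phase, energies are told in electronic energy and a barrier is measured from the complex of the two partners, save where something else is named. Further, by bond order is meant the Wiberg bond order in the IAO basis. What separates N6 from C2, and N3 from C8, on the climb? The point at 25% of the stretch of the path in which the bonds change has an electronic energy at B3LYP-D3(BJ)/def2-SVP in the gas phase of 18.5 kcal/mol above the complex of the two partners, with 2.24 Å for N6-C2 (bond order 0.19), 2.47 Å for N3-C8 (0.13). Where does the transition state lie? The transition state is reached at 43% of the stretch of the path in which the bonds change. How high is the climb to this saddle point? The calculation gives a 21.7 kcal/mol barrier at B3LYP-D3(BJ)/def2-SVP in the gas phase, in electronic energy, above the complex of the two partners. Beside it stands a 25.3 kcal/mol barrier at ωB97M-V/def2-TZVP//B3LYP-D3(BJ)/def2-SVP in the gas phase, in electronic energy, above the complex of the two partners. Is this transition state early or late? Early or late is judged here by the bond orders: on average the two forming bonds have come 36% of their way at the transition state (early under 40%, late over 60%), which makes it early; the place on the way, in per cent of the stretch, is a second measure. Along the path the bonds change in one stage.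

Attention stays on N6-C2 and N3-C8, the two bonds of the new ring that are absent from the drawn reactants. What separates these atoms on the far side of the saddle point? The point at 98% of the stretch of the path in which the bonds change has an electronic energy at B3LYP-D3(BJ)/def2-SVP in the gas phase of 7.8 kcal/mol below the complex of the two partners, with 1.53 Å for N6-C2 (bond order 0.93), 1.64 Å for N3-C8 (0.86). The point at 98% of that stretch is not the path's end: its energy stands 6.1 kcal/mol above the minimum at the product end of the path. The step has a reaction energy of -13.9 kcal/mol at B3LYP-D3(BJ)/def2-SVP in the gas phase, in electronic energy, between the minima at the two ends of the path.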